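Which bonds have to change in `C[C@@H:1](C1OCCO1)[C:8](=O)[CH:7]=[N+:9]=[N-:3]>>C[C@@H:1](C1OCCO1)[CH:7]=[C:8]=O.[N:9]#[N:3]`, and how high is the barrier of that step?

Start with the bonds: C1-C7 has to form, and C1-C8 and C7-N9 have to break. The step drawn here, read from left to right, is a Wolff rearrangement. The reactant is `C[C@@H:1](C1OCCO1)[C:8](=O)[CH:7]=[N+:9]=[N-:3]`, a diazo ketone. C8 is the carbonyl carbon, joined to its oxygen, to C1 on one side and to C7 on the other. C7 bears one hydrogen and the diazo group: it is bonded to N9, which carries the formal positive charge, and N9 is bonded to the terminal N3, which carries the formal negative charge. C1 is a stereocentre bearing a methyl group, a hydrogen and a five-membered ring of three carbons and two oxygens, attached through the ring carbon that stands between the two oxygens. Two products are drawn. One is `C[C@@H:1](C1OCCO1)[CH:7]=[C:8]=O`, a ketene: C1 now stands on C7, the C8-C7 bond is drawn double, and C8 bears only C7 and its oxygen. The other is `[N:9]#[N:3]`, dinitrogen, in which N9 and N3 share a triple bond.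

On geometries from B3LYP-D3(BJ)/def2-SVP throughout: electronic energies in the gas phase, with barriers from the reactant at its lowest located minimum. The barrier of this step: 41.9 kcal/mol at B3LYP/def2-SVP; 43.2 kcal/mol at B3LYP-D3(BJ)/def2-SVP; the move, +1.3 kcal/mol. Over 107 steps of the class, computed alike, that change has a median of 0.0 kcal/mol; its middle eight tenths run from -0.8 kcal/mol to +0.7 kcal/mol: this step lies over the upper end of that span. In the median the class hardly moves, by 0.0 kcal/mol: what matters is the allowance; for a next step of this class computed alike, add the class's median to its barrier at B3LYP/def2-SVP and allow 0.8 kcal/mol either way for the barrier at B3LYP-D3(BJ)/def2-SVP: in the class itself that held for eight of ten or more of the steps. With nothing added this step's barrier at B3LYP/def2-SVP lies 1.3 kcal/mol from the one at B3LYP-D3(BJ)/def2-SVP; the class's median brings it to 41.9 kcal/mol, which is 1.3 kcal/mol off: outside the allowance. The 107 steps counted include this step. B3LYP-D3(BJ)/def2-SVP puts this step's barrier too high: on the same geometries ωB97M-V/def2-TZVP gives 31.6 kcal/mol.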